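`C[CH:7]=O.C[C@H:8]1O[CH2:3]1`

Four bonds to keep track of, C3-H7, C8-C7, C7-H7 and C8-C3, all in this reaction: `C[CH:7]=O.C[C@H:8]1O[CH2:3]1>>C[C:7](=O)[C@@H:8](C)O[CH3:3]`. In this step a carbon-carbon bond forms, a carbon-hydrogen bond forms, a carbon-carbon bond breaks and a carbon-hydrogen bond breaks; the steps of its class, steps that start from two molecules, taken from a public data set and computed anew, all share this pattern of bonds between the same elements. The sorting looks at the changing bonds and at which of them share an atom, at nothing beyond in the molecules; the members hold up to 10 non-hydrogen atoms.

Now the partners. `C[CH:7]=O` is acetaldehyde: C7 is its carbonyl carbon, and it carries a methyl group, the carbonyl oxygen and H7. `C[C@@H:8]1[CH2:3]O1` is propylene oxide, a three-membered ring of C8, C3 and one oxygen. C8 is the ring carbon with the methyl group and one hydrogen on it; C3 is the methylene end.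

The changes, one at a time. C7-H7 breaks, taking the aldehyde hydrogen off C7. C3-H7 forms, putting that hydrogen on the methylene end. C8-C3 breaks, so the epoxide ring opens at its carbon-carbon bond. C8-C7 forms, and this new bond joins the two molecules. At the transition state the reacting atoms C7, H7, C3 and C8 form a ring of four atoms.

The product, `[CH3:3]O[C@H:8](C)[C:7](C)=O`, is an open-chain ketone with a methoxy group. C7 is now the ketone carbon and bears C8 where H7 was; C8 bears C7 where C3 was; C3 is now the methyl group of the methoxy.

Gas phase, electronic energies, barriers from the separated molecules; the geometries come from B3LYP-D3(BJ)/def2-SVP. From M06-2X/def2-TZVP to ωB97M-V/def2-TZVP this step's barrier goes from 87.2 kcal/mol to 86.4 kcal/mol: by -0.8 kcal/mol. For that change the class's median is +1.5 kcal/mol over 86 steps computed alike; eight of ten lie between +0.8 kcal/mol and +1.9 kcal/mol; this step lies under the lower end of that span. The rule to carry over to a next step of this class computed alike: barrier at M06-2X/def2-TZVP plus the class's median gives the barrier at ωB97M-V/def2-TZVP, within 0.7 kcal/mol for eight of ten or more of the steps counted. Taken as it is, this step's barrier at M06-2X/def2-TZVP misses the one at ωB97M-V/def2-TZVP by 0.8 kcal/mol; once the median is added the distance is 2.3 kcal/mol (the sum: 88.7 kcal/mol): outside the allowance; here the barrier at M06-2X/def2-TZVP taken as it is lies nearer than the sum. This step is one of the 86 steps counted.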